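The forecaster thought at once of an ene-type process run through a ring of six reacting atoms. Before that reasoning is retold, the two molecules need their names: partner A is `C[C:4]([CH3:9])=[NH:1]`, which bears N1, H9, C4 and C9, and partner B is `[H]/[N:5]=[CH:8]/C`, which bears N5 and C8. The whole step, with labels, is `[H]/[N:5]=[CH:8]/C.C[C:4](=[NH:1])[CH3:9]>>C[C:4]([NH:1][CH:8](C)[NH2:5])=[CH2:9]`. Read from the drawn structures, the hydrogen H9 leaves the methyl carbon C9 and arrives at N5, so C9-H9 breaks and H9-N5 forms. In the same step N1-C8 forms, and the product `[CH2:9]=[C:4](C)[NH:1][CH:8](C)[NH2:5]` carries two nitrogen atoms on C8.

The forecaster reasoned that taking a hydrogen from a plain methyl group would be the costly part of the step. It expected two features to ease this cost. The forecaster argued that a nitrogen with a lone pair as the receiver of H9 should make the transfer partly proton-like. It also thought that the attack of N1 on the imine carbon C8 would lend polar help to the new bond. From these two points the forecaster concluded that the barrier should lie below what an all-carbon relative would need.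

On geometry, the forecaster held that the hydrogen transfer would be the hardest change and should therefore stand roughly midway at the saddle point. It expected the bond from C9 to H9 to be stretched past its normal length. It guessed that the distance from H9 to N5 would be the shorter of the two. The forecaster pictured a transition state that would lean toward neither end of the path.

The calculation can now be set beside this, geometry before energy. At the start of the path the calculation gives C9-H9 at 1.10 Å at the reactant end of the path. The saddle point then shows 1.19 Å for H9-N5 and 2.32 Å for N1-C8 and 1.57 Å for C9-H9 at the transition state. For reference, the finished bonds appear as H9-N5 at 1.02 Å at the product end of the path and N1-C8 at 1.46 Å.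

How far each bond has changed is a question of bond orders, and here the charges are IAO charges and the bond orders are of Wiberg's kind, in the IAO basis, at B3LYP-D3(BJ)/def2-SVP. According to the calculation, C9-H9 has covered 67% of the way to its product bond order at the transition state, and H9-N5 has covered 62% of the way to its product bond order. For the bond between the two heavy atoms, N1-C8 has covered 27% of the way to its product bond order. As for the sequence, along the path H9-N5 changes before N1-C8, and along the path N1-C8 lags behind C9-H9. Over the whole set, the three forming and breaking bonds have made 52% of their change in bond order on average at the transition state. The calculation also finds that the path has a single stage. On the flow of charge between the molecules, partner A has taken up 0.09 e of charge at the transition state.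

The energy comes next, and its convention must be fixed: unless something else is named, an energy here is an electronic energy at ωB97M-V/def2-TZVP on geometries from B3LYP-D3(BJ)/def2-SVP in the gas phase, and a barrier is counted from the separated molecules. The calculation gives a 35.3 kcal/mol barrier in electronic energy above the separated molecules at ωB97M-V/def2-TZVP//B3LYP-D3(BJ)/def2-SVP in the gas phase.

The guesses can now be taken item by item. On the height of the climb, the blind forecast of 32.0 kcal/mol for the barrier in electronic energy above the separated molecules at ωB97M-V/def2-TZVP//B3LYP-D3(BJ)/def2-SVP in the gas phase came out 3.3 kcal/mol too low. On the bond that receives the hydrogen, the blind forecast of 1.32 Å for H9-N5 at the transition state came out 0.13 Å too long, which counts as a hit. On the bond that gives it up, the forecast of 1.38 Å for C9-H9 came out 0.19 Å too short. On the place of the saddle point along the path, the blind forecast that the transition state would be central holds: this is a central transition state.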